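Question: how high is the barrier of this step, and on what does the quoted number depend?

In `C[N+:1](=[CH2:6])[N-:4]C(=O)C(F)(F)F`, N1 bears a formal positive charge and a methyl group and is doubly bonded to the methylene carbon C6, while its neighbour N4 bears a formal negative charge and the trifluoroacetyl group. In `CO[CH:8]=[CH2:7]`, the methoxy group sits on C8 and C7 is the terminal methylene carbon. The reaction as drawn is `C[N+:1](=[CH2:6])[N-:4]C(=O)C(F)(F)F.CO[CH:8]=[CH2:7]>>CO[C@@H:8]1[CH2:6][N:1](C)[N:4](C(=O)C(F)(F)F)[CH2:7]1`.

As drawn, from left to right, this step is a 1,3-dipolar cycloaddition of an azomethine imine to an alkene.

C6-C8 and N4-C7 form, while C6-N1 and C8-C7 each drop to a single bond. The drawn product `CO[C@@H]1CN(C)N(C(=O)C(F)(F)F)C1` holds a five-membered ring.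

The forecaster reasoned that this pairing of the termini was the less natural one. The enol ether would prefer to join its nucleophilic C7 to the electrophilic C6. The transition state should then miss part of the best frontier-orbital match. The forecaster argued that the trifluoroacetyl group would stabilise the dipole and raise the cost of disrupting it. It reasoned that the same group would make N4 a somewhat better acceptor toward C7. For the reaction energy, the forecaster reasoned that two sigma bonds would replace one carbon-carbon pi bond and the delocalised pi system of the dipole. It expected the amide conjugation at the nitrogen to remain in the product.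

As for the energies, here the level is ωB97M-V/def2-TZVP//B3LYP-D3(BJ)/def2-SVP in the gas phase, energies are told in electronic energy and a barrier is measured from the separated molecules, save where something else is named. The calculation places the saddle point at a barrier of 17.5 kcal/mol above the separated molecules, in electronic energy at ωB97M-V/def2-TZVP//B3LYP-D3(BJ)/def2-SVP in the gas phase. The blind forecast of 19.0 kcal/mol for the barrier in electronic energy above the separated molecules at ωB97M-V/def2-TZVP//B3LYP-D3(BJ)/def2-SVP in the gas phase lies 1.5 kcal/mol over the calculated value and counts as a hit.

The next kind of energy gives a barrier of 18.7 kcal/mol above the separated molecules, in electronic energy with zero-point energy at ωB97M-V/def2-TZVP//B3LYP-D3(BJ)/def2-SVP in the gas phase. Enthalpy brings a barrier of 18.1 kcal/mol above the separated molecules, in enthalpy at ωB97M-V/def2-TZVP//B3LYP-D3(BJ)/def2-SVP in the gas phase. The harmonic treatment of free energy yields a barrier of 32.2 kcal/mol above the separated molecules, in free energy (harmonic, 1 atm) at ωB97M-V/def2-TZVP//B3LYP-D3(BJ)/def2-SVP in the gas phase.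

In the treatment of low modes after Grimme, the entropy of each vibration lies between that of a harmonic oscillator and that of a free rotor, a softer vibration standing closer to the rotor, while zero-point energy and enthalpy stay harmonic. This treatment yields a barrier of 32.5 kcal/mol above the separated molecules, in free energy (low modes after Grimme, 1 atm) at ωB97M-V/def2-TZVP//B3LYP-D3(BJ)/def2-SVP in the gas phase.

The molar standard state comes next, and the harmonic treatment there stands at a barrier of 30.3 kcal/mol above the separated molecules, in free energy (harmonic, 1 M) at ωB97M-V/def2-TZVP//B3LYP-D3(BJ)/def2-SVP in the gas phase. With the low-mode treatment, that standard state brings a barrier of 30.6 kcal/mol above the separated molecules, in free energy (low modes after Grimme, 1 M) at ωB97M-V/def2-TZVP//B3LYP-D3(BJ)/def2-SVP in the gas phase.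

The path closes with a reaction energy of -35.7 kcal/mol between the minima at the two ends of the path, in electronic energy at ωB97M-V/def2-TZVP//B3LYP-D3(BJ)/def2-SVP in the gas phase. Its two ends also carry a reaction energy of -32.0 kcal/mol between the minima at the two ends of the path, in electronic energy at B3LYP-D3(BJ)/def2-SVP in the gas phase. The separate molecules show a reaction energy of -43.1 kcal/mol between the separate, relaxed molecules of the two sides, in electronic energy at ωB97M-V/def2-TZVP//B3LYP-D3(BJ)/def2-SVP in the gas phase. The blind forecast of -32.0 kcal/mol for the reaction energy in electronic energy between the separate, relaxed molecules of the two sides at ωB97M-V/def2-TZVP//B3LYP-D3(BJ)/def2-SVP in the gas phase lies 11.1 kcal/mol over the calculated value.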